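Which groups sit on the reacting atoms? The reaction as drawn is `F/[CH:4]=[CH:2]\[O:7][CH2:8][C:1]#[CH:3]>>F[C@@H:4]([CH:3]=[C:1]=[CH2:8])[CH:2]=[O:7]`. A fluorine stands on C4, one end of a carbon-carbon double bond. The other end, C2, carries the ether oxygen O7. O7 leads on to the methylene carbon C8, and C8 is joined to C1, the inner carbon of a carbon-carbon triple bond that ends in C3 with its one hydrogen.

Which bonds must change? C4-C3 forms and O7-C8 breaks. C2-O7 rises to a double bond, and C4-C2 drops to a single bond. C8-C1 gains double-bond character, and C1-C3 drops to a double bond. The step drawn here, read from left to right, is a propargyl Claisen-type [3,3]-sigmatropic rearrangement to an allene. The reacting atoms O7, C2, C4, C3, C1 and C8 form a ring of six atoms at the transition state.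

How high should the barrier be? The forecaster reasoned that the propargyl case would be harder than the allyl one, because the linear alkyne would have to bend and the new allene would be a less stabilized pi system. The forecaster reasoned that the fluorine on C4 would draw density from C2 and slightly slow the forming bond. It also thought that fluorine would gain from moving onto a saturated carbon.

And how far downhill should the step go? The forecaster reasoned that turning an enol ether into an aldehyde would release a great deal of energy, on the strength of the carbon-oxygen double bond. It thought that turning an alkyne into an allene would cost some of that back. The move of fluorine from a vinylic to a saturated carbon was expected to add a small extra gain.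

What does the calculation say of the climb? Unless something else is named, an energy here is an electronic energy at ωB97M-V/def2-TZVP on geometries from B3LYP-D3(BJ)/def2-SVP in the gas phase, and a barrier is counted from the reactant at its lowest located minimum. The step has a 31.6 kcal/mol barrier in electronic energy above the reactant at its lowest located minimum at ωB97M-V/def2-TZVP//B3LYP-D3(BJ)/def2-SVP in the gas phase. The blind forecast of 31.0 kcal/mol for the barrier in electronic energy above the reactant at its lowest located minimum at ωB97M-V/def2-TZVP//B3LYP-D3(BJ)/def2-SVP in the gas phase was 0.6 kcal/mol too low, which counts as a hit.

Does the starting point of the count matter? A second starting point gives a 31.6 kcal/mol barrier in electronic energy above the minimum at the reactant end of the path at ωB97M-V/def2-TZVP//B3LYP-D3(BJ)/def2-SVP in the gas phase.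

What do other levels make of the same geometries? With the saddle point and the minima on both sides kept as optimised at B3LYP-D3(BJ)/def2-SVP, the barrier in electronic energy above the reactant at its lowest located minimum in the gas phase comes to 28.0 kcal/mol at B3LYP-D3(BJ)/def2-SVP, 32.3 kcal/mol at M06-2X/6-311+G(d,p), 32.8 kcal/mol at M06-2X/def2-TZVP, 32.0 kcal/mol at ωB97X-D/def2-TZVP and 31.6 kcal/mol at ωB97M-V/def2-TZVP. Set against the level of the geometries, in electronic energy in the gas phase, the change from B3LYP-D3(BJ)/def2-SVP to M06-2X/6-311+G(d,p)//B3LYP-D3(BJ)/def2-SVP raises the barrier, counted from the reactant at its lowest located minimum, by 4.3 kcal/mol. In the same way, in electronic energy in the gas phase, the change from B3LYP-D3(BJ)/def2-SVP to M06-2X/def2-TZVP//B3LYP-D3(BJ)/def2-SVP raises the barrier, counted from the reactant at its lowest located minimum, by 4.8 kcal/mol. Likewise, in electronic energy in the gas phase, the change from B3LYP-D3(BJ)/def2-SVP to ωB97X-D/def2-TZVP//B3LYP-D3(BJ)/def2-SVP raises the barrier, counted from the reactant at its lowest located minimum, by 4.0 kcal/mol.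

Where does the step lead? The path closes with a reaction energy in electronic energy between the minima at the two ends of the path at ωB97M-V/def2-TZVP//B3LYP-D3(BJ)/def2-SVP in the gas phase that comes to -23.8 kcal/mol. The calculation also holds a reaction energy in electronic energy between the minima at the two ends of the path at B3LYP-D3(BJ)/def2-SVP in the gas phase that comes to -23.3 kcal/mol. The step shows a reaction energy in electronic energy between the separate, relaxed molecules of the two sides at ωB97M-V/def2-TZVP//B3LYP-D3(BJ)/def2-SVP in the gas phase that comes to -25.3 kcal/mol. The blind forecast of -16.0 kcal/mol for the reaction energy in electronic energy between the separate, relaxed molecules of the two sides at ωB97M-V/def2-TZVP//B3LYP-D3(BJ)/def2-SVP in the gas phase was 9.3 kcal/mol too high.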